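`COC(=O)[CH2:9][C:2]1([N+:4](C)(C)[O-:3])CCC1`

C2 is a member of a four-membered carbon ring and also carries N4, a nitrogen with a formal positive charge, two methyl groups and O3, which bears the formal negative charge. Beside it stands C9, a methylene carbon that carries the methyl ester group and H9. The reaction as drawn is `COC(=O)[CH2:9][C:2]1([N+:4](C)(C)[O-:3])CCC1>>COC(=O)[CH:9]=[C:2]1CCC1.C[N:4](C)[OH:3]`.

The step drawn here, read from left to right, is a Cope elimination.

Which bonds change, and between which atoms? H9 moves from carbon to oxygen: H9-C9 breaks and H9-O3 forms. C2-N4 breaks too, and this separates the nitrogen and its oxygen from the ring carbon.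

What is new in the products? There are two neutral molecules. In the first, C9-C2 rises to a double bond, which stands exocyclic to the ring and links C2 to C9, now bearing the ester group and one hydrogen. The second is a hydroxylamine, in which N4 keeps its two methyl groups and O3 now bears the former H9.

The geometries come from B3LYP-D3(BJ)/def2-SVP; the barriers, electronic energies in the gas phase, count from the reactant at its lowest located minimum. This step's barrier reads 10.1 kcal/mol at B3LYP-D3(BJ)/def2-SVP and 11.5 kcal/mol at B3LYP-D3(BJ)/def2-TZVP, a move by +1.4 kcal/mol. Computed alike, 81 steps of its class show a median move of +2.8 kcal/mol; the middle eight tenths reach from +1.5 kcal/mol to +3.7 kcal/mol: this step lies under the lower end of that span. For a next step of this class computed alike, add the class's median to its barrier at B3LYP-D3(BJ)/def2-SVP and allow 1.3 kcal/mol either way for the barrier at B3LYP-D3(BJ)/def2-TZVP: in the class itself that held for eight of ten or more of the steps. With no median added, this step's two barriers, 10.1 kcal/mol and 11.5 kcal/mol, are 1.4 kcal/mol apart; counting the median in, the sum is 12.9 kcal/mol, the distance 1.4 kcal/mol: outside the allowance. This step is one of the 81 steps counted.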